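Notes to self, cycloaddition of a small-ring diene with a fluorinated aldehyde. Start with what the drawings give. `C1C[C:8](=[CH2:4])[C:1]1=[CH2:7]` is a four-membered ring with two exocyclic methylene groups on neighbouring ring carbons: C7 hangs on C1, C4 hangs on C8, and C1 is bonded to C8. The two remaining ring atoms are plain methylene carbons. C4 and C7 are the reacting ends and carry nothing but hydrogen. `Fc1cc(F)cc([CH:9]=[O:5])c1` is the other molecule: C9 carries O5, one hydrogen and a phenyl ring with a fluorine on each of the two meta positions. So the aryl ring sits directly on a reacting atom, while O5 has no further substituent.

The reaction as drawn is `C1C[C:8](=[CH2:4])[C:1]1=[CH2:7].Fc1cc(F)cc([CH:9]=[O:5])c1>>Fc1cc(F)cc([C@@H:9]2[CH2:7][C:1]3=[C:8](CC3)[CH2:4][O:5]2)c1`. Two bonds form, C7-C9 and C4-O5, and a six-membered ring closes through C9, C7, C1, C8, C4 and O5. C1-C8 rises to a double bond, C7-C1 and C8-C4 drop to single bonds, and C9-O5 drops to a single bond. The four-membered ring stays on, fused to the new ring.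

The fork lies in the name of the path and in neither the bonds nor the end point. The endo path and the exo path both form C7-C9 and C4-O5, and both run to `Fc1cc(F)cc([C@@H]2CC3=C(CC3)CO2)c1`. At each transition state the reacting atoms form a ring of six atoms: one is endo, the other exo.

The forecaster pictured the aryl ring over C1 and C8 in the endo arrangement and pointing toward open space in the exo one. The forecaster reasoned that the aryl ring would bring no strong orbital effect of the kind a carbonyl group would. The forecaster thought that the choice would come down to the cost of close packing against the pull of dispersion. The forecaster argued that the stacked endo contact would pull that transition state down by more than the packing would push it up. The exo path would lose this contact and would gain only slight relief. The forecaster expected that the endo path would have the lower barrier, and it guessed a size for the gap as well.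

The level is ωB97M-V/def2-TZVP//B3LYP-D3(BJ)/def2-SVP in the gas phase, the energies are given in electronic energy and a barrier is counted from the separated molecules, unless something else is named. On the order of the two barriers, the blind forecast that the endo path would have the lower barrier holds: the barrier in electronic energy above the separated molecules at ωB97M-V/def2-TZVP//B3LYP-D3(BJ)/def2-SVP in the gas phase on the exo path, 25.3 kcal/mol, is higher than that on the endo path, 22.6 kcal/mol. The blind forecast of 1.3 kcal/mol for the gap by which the endo path would lie below the other, both barriers taken in electronic energy above the separated molecules at ωB97M-V/def2-TZVP//B3LYP-D3(BJ)/def2-SVP in the gas phase, came out 1.4 kcal/mol too small, which counts as a hit.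

For the record, the barrier in electronic energy above the separated molecules at ωB97M-V/def2-TZVP//B3LYP-D3(BJ)/def2-SVP in the gas phase of the exo path lies 2.7 kcal/mol above that of the endo path, and the endo path is favoured over the exo path, of the paths computed.

What about the end points of the two paths? The reaction energy in electronic energy between the separate, relaxed molecules of the two sides at ωB97M-V/def2-TZVP//B3LYP-D3(BJ)/def2-SVP in the gas phase on the endo path, -21.9 kcal/mol, and that on the exo path, -21.9 kcal/mol, are about the same.

Now the transition states themselves. By bond order is meant the Wiberg bond order in the IAO basis, by charge the IAO charge, at B3LYP-D3(BJ)/def2-SVP. On position along the path, the transition state is central in both paths. The two paths are about the same in the mean share of their change in bond order that the two forming bonds have made, the charge on C7, the charge on C4 and the charge on C9, all at the transition state.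

How evenly do the two new bonds come along on each path? The synchronicity at the exo transition state, 0.96, is larger than that at the endo transition state, 0.88. C7-C9 and C4-O5 are about equally far along at the exo transition state.

Then the oxygen end of the aldehyde, where the calculation shows O5 with a charge of -0.46 e at the endo transition state and O5 with a charge of -0.44 e at the exo transition state.

One last item to keep for later: the barrier in electronic energy above the separated molecules at B3LYP-D3(BJ)/def2-SVP in the gas phase on the endo path, 17.8 kcal/mol, is lower than that on the exo path, 20.4 kcal/mol.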